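One bond has to be made and one has to be broken in `c1cc(/[CH:3]=[CH:4]\[CH2:1][O:8][CH:9]=[CH2:6])co1>>c1cc([C@H:3]([CH2:6][CH:9]=[O:8])[CH:4]=[CH2:1])co1`: C6-C3 forms and O8-C1 breaks. C6 is the methylene end of the vinyl group on O8, and C3 is the alkene carbon that carries the furan ring. O8-C1 links that same oxygen to the methylene carbon of the allyl part.

What becomes of the bonds next to these two? C9-O8 rises to a double bond and C6-C9 drops to a single bond, so the vinyl ether end becomes an aldehyde. C1-C4 rises to a double bond and C4-C3 drops to a single bond, so the alkene now lies between C4 and C1, with C1 as its methylene end.

Does any hydrogen change place? None does: C1 and C6 carry two hydrogens on both sides of the arrow, and C3, C4 and C9 carry one each.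

How are the reacting atoms connected? The reactant holds them as an open chain that runs C6, C9, O8, C1, C4, C3, and its two ends are the atoms to be joined. The product is again an open chain, now running C1, C4, C3, C6, C9, O8. Only at the saddle point do these atoms form a ring of six atoms, and the calculation finds it a boat.

What does the furan ring do? Its five ring atoms, one oxygen and four carbons, keep their bonds as drawn. The C4-C3 double bond is drawn cis, with the furan ring and C1 on the same side. In the product C3 is a saturated carbon with four different groups: a hydrogen, the furan ring, the vinyl group of C4 and C1, and the chain that ends in the aldehyde.

How high is the barrier to this reorganisation?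

Each number in a solvent rests on single points at the gas-phase geometries, in electronic energy at B3LYP-D3(BJ)/def2-SVP, and is set against the gas phase; the barrier is counted from the minimum at the reactant end of the path; up to 0.5 kcal/mol counts as about the same. The calculation finds a barrier of 33.1 kcal/mol in the gas phase. For acetonitrile, the conductor-like model lowers the barrier by 1.5 kcal/mol; SMD lowers it by 0.8 kcal/mol. For toluene, the conductor-like model lowers the barrier by 0.7 kcal/mol; SMD lowers it by 0.3 kcal/mol: the second counts as about the same as in the gas phase. Of the two solvents in the conductor-like model, acetonitrile gives the lower barrier, by 0.8 kcal/mol.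

The charges are IAO charges. The labelled atoms as drawn are C1, C3, C4, C6, O8 and C9 of the chain, and the bonds that change at them are C6-C3, O8-C1, C9-O8, C1-C4, C6-C9 and C4-C3. The labelled atoms bear 0.17 e more charge, whatever its sign, at the transition state than at the reactant end of the path. Of every 100 steps computed alike whose labelled atoms bear over 0.10 e more charge, signs aside, at the transition state, acetonitrile in the conductor-like model lowers the barrier in 64, leaves it about the same in 20 and raises it in 16: this step is one of the 64 with the lower barrier; in SMD acetonitrile lowers this step's barrier.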